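In `[CH3:6][OH:7].C[C:9](C)=[N:1]c1cccc(C#N)c1>>[CH2:6]=[O:7].C[CH:9](C)[NH:1]c1cccc(C#N)c1`, which bonds have to be made and broken between the named atoms?

The step drawn here, read from left to right, is an uncatalysed transfer of two hydrogens from an alcohol to an imine.

H6-C9 and H7-N1 have to form, and H6-C6 and O7-H7 have to break. The alcohol is methanol, `[CH3:6][OH:7]`: C6 carries three hydrogens, H6 among them, and O7 carries H7. The imine, `C[C:9](C)=[N:1]c1cccc(C#N)c1`, is derived from acetone: C9 bears two methyl groups and is double-bonded to N1, and N1 bears a benzene ring with a cyano group meta to the ring carbon attached to N1. Neither C9 nor N1 carries a hydrogen in the imine. The two hydrogens come from neighbouring atoms of methanol, C6 and O7, and go to neighbouring atoms of the imine, C9 and N1. H6 passes from C6 to C9, and H7 passes from O7 to N1. C6-O7 rises to a double bond in formaldehyde, `[CH2:6]=[O:7]`, where C6 has two hydrogens and O7 has none. C9-N1 drops to a single bond in the amine `C[CH:9](C)[NH:1]c1cccc(C#N)c1`, where C9 has the former H6 and N1 has the former H7.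

Every barrier here is an electronic energy at B3LYP-D3(BJ)/def2-SVP; as its zero a barrier has the separated molecules; every structure stays as optimised in the gas phase; a solvent model changes the energy alone. In the gas phase this step's barrier is 19.3 kcal/mol; in a conductor-like polarizable continuum model of toluene it is 20.4 kcal/mol, and the shift is +1.1 kcal/mol. In the class as counted, 167 steps, this change of medium moves the barrier by +0.8 kcal/mol in the median; +0.4 kcal/mol to +1.1 kcal/mol covers eight of ten steps; this step, itself counted, lies at the upper edge of that span. Turning to a further step of this class, its barrier in the gas phase plus 0.8 kcal/mol stands for the one in the conductor-like model of toluene; the margin on that is 0.4 kcal/mol (so far does the span reach from its median); the margin is as wide as the shift scatters in the class and says nothing of a model's accuracy. Taking this step as the case, 19.3 kcal/mol plus 0.8 kcal/mol is 20.1 kcal/mol; computed in the conductor-like model of toluene, the barrier is 20.4 kcal/mol; the two lie 0.3 kcal/mol apart, inside the margin; had nothing been added, 1.1 kcal/mol would lie between the two. B3LYP-D3(BJ)/def2-SVP puts this step's gas-phase barrier too low: on the same geometries ωB97M-V/def2-TZVP gives 31.0 kcal/mol.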